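Start with the drawing, and look at which groups sit on the reacting atoms: `O=[N+]([O-])c1cccc([N:3]=[N+:6]=[N-:2])c1.FC(F)(F)[C:7]#[N:4]>>O=[N+]([O-])c1cccc(-[n:3]2[n:6][n:2][n:4][c:7]2C(F)(F)F)c1`. The step drawn here, read from left to right, is a 1,3-dipolar cycloaddition of an organic azide to a cyano group.

What do you have on the left? Two molecules. The azide is a chain of three nitrogens, N3, N6 and N2, and N3 stands on a benzene ring that also bears a nitro group meta to the azide. N6, in the middle of the chain, carries a formal positive charge, and N2, at its end, a formal negative one. The other molecule is trifluoroacetonitrile: its cyano group is C7 triple-bonded to N4, and C7 bears the trifluoromethyl group. And N2 and N4, the other two reacting atoms? They bear no group at all.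

What do you have on the right? One molecule, with a five-membered ring of four nitrogens and one carbon. Read round that ring, the atoms run N3, N6, N2, N4, C7. Which bonds are new? Two: N3-C7 forms, and N2-N4 forms. Which are gone? None: no two atoms bonded on the left stand apart on the right. C7-N4, triple on the left, is a ring bond on the right, and N6-N2, drawn double on the left, is a ring bond as well. N6 and N2 carry no formal charge on the right.

The class is one in which two molecules become one; energies, geometries and harmonic frequencies alike come from B3LYP-D3(BJ)/def2-SVP, gas phase; each reaction energy is the difference between the separate, relaxed molecules of the two sides: what the product side has, less what the reactant side has. This step has an electronic reaction energy of -31.7 kcal/mol; with zero-point energy it stands at -27.9 kcal/mol: a correction of +3.8 kcal/mol. Every vibration keeps some energy even at absolute zero, its zero-point energy, and the correction is the change of that energy; one molecule made from two has more vibrations than the two had together. Over all 30,156 computed steps in which two molecules become one, whatever their class, none larger than 28 non-hydrogen atoms, the corrections centre on a median of +4.5 kcal/mol, with four in five between +3.4 kcal/mol and +5.6 kcal/mol; a step of an unknown class can go by the rule by the count of molecules: add 4.5 kcal/mol to its electronic reaction energy, with a margin of 1.1 kcal/mol. That count is mostly of cycloadditions, though, and a whole class of any kind can lie outside its margin. In this class by itself 31 steps are counted: a median correction of +4.0 kcal/mol, with four in five from +3.8 kcal/mol to +4.3 kcal/mol; this step lies at the lower end of that range. The reaction energy with zero-point energy of a further step of this class is estimated as its electronic reaction energy plus 4.0 kcal/mol, the margin being 0.3 kcal/mol, that range's farthest reach from its median, which covers at least four in five of the counted steps; what the margin covers is the correction's spread, not the error of a reaction energy. On this step, by the count of molecules alone, -31.7 kcal/mol plus 4.5 kcal/mol gives -27.2 kcal/mol, which lies 0.7 kcal/mol from the computed -27.9 kcal/mol: inside the count's margin of 1.1 kcal/mol. With the class known, -31.7 kcal/mol plus 4.0 kcal/mol comes to -27.7 kcal/mol, which leaves 0.2 kcal/mol to the computed -27.9 kcal/mol, inside the class's margin of 0.3 kcal/mol; the nearer estimate is the class's.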